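`O=[N+]([O-])c1ccc([C:1]2=[CH:7][C@H:8]3O[C@@H:4]2[CH:2]=[CH:6]3)cc1`

Let us start with what we have drawn on the board. C1 carries a nitrophenyl group and is double-bonded to C7, which is joined to C8. An oxygen bridges C8 and C4, and C4 is joined back to C1. The other bridge runs from C8 through C6 and C2 to C4, with a double bond between C2 and C6. The reaction we want to follow is `O=[N+]([O-])c1ccc([C:1]2=[CH:7][C@H:8]3O[C@@H:4]2[CH:2]=[CH:6]3)cc1>>O=[N+]([O-])c1ccc(-[c:1]2[cH:7][cH:8]o[cH:4]2)cc1.[CH:6]#[CH:2]`. The step drawn here, read from left to right, is a retro-Diels-Alder loss of an alkyne from a 7-oxanorbornadiene to a furan. Two bonds break, C8-C6 and C4-C2. C2 and C6 leave as acetylene, while C1, C7, C8, C4 and the oxygen remain as the furan ring, with the nitrophenyl group still on C1.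

What should all that cost? The forecaster reasoned that release of the bridged skeleton and the gain of the furan ring would push the step forward. The forecaster argued that turning two carbon-carbon single bonds and a double bond into the triple bond of acetylene would push against it. The forecaster concluded that the step would end uphill on balance. The forecaster reasoned that the barrier would be the climb of the reverse addition plus that reaction energy. The forecaster thought that furan would be a reluctant diene and that acetylene would be an unactivated partner.

Now we need numbers. The level is ωB97M-V/def2-TZVP//B3LYP-D3(BJ)/def2-SVP in the gas phase and the energies are given in electronic energy, unless something else is named; a barrier is counted from the reactant at its lowest located minimum. The calculation finds a barrier in electronic energy above the reactant at its lowest located minimum at ωB97M-V/def2-TZVP//B3LYP-D3(BJ)/def2-SVP in the gas phase that comes to 41.5 kcal/mol. The blind forecast of 40.0 kcal/mol for the barrier in electronic energy above the reactant at its lowest located minimum at ωB97M-V/def2-TZVP//B3LYP-D3(BJ)/def2-SVP in the gas phase lies 1.5 kcal/mol under the calculated value and counts as a hit.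

Let us now walk through the kinds of energy, one at a time, starting from that bare electronic energy. Zero-point energy is the vibrational energy that a molecule retains even in its lowest state. With that term in, the climb comes out as a barrier in electronic energy with zero-point energy above the reactant at its lowest located minimum at ωB97M-V/def2-TZVP//B3LYP-D3(BJ)/def2-SVP in the gas phase that comes to 38.3 kcal/mol. Enthalpy comes next, with a barrier in enthalpy above the reactant at its lowest located minimum at ωB97M-V/def2-TZVP//B3LYP-D3(BJ)/def2-SVP in the gas phase that comes to 38.9 kcal/mol. Free energy brings us to a barrier in free energy (harmonic, 1 atm) above the reactant at its lowest located minimum at ωB97M-V/def2-TZVP//B3LYP-D3(BJ)/def2-SVP in the gas phase that comes to 37.7 kcal/mol. Our treatment of the low modes then leaves us with a barrier in free energy (low modes after Grimme, 1 atm) above the reactant at its lowest located minimum at ωB97M-V/def2-TZVP//B3LYP-D3(BJ)/def2-SVP in the gas phase that comes to 37.8 kcal/mol. The standard state is the last term on our list, and the harmonic treatment has a barrier in free energy (harmonic, 1 M) above the reactant at its lowest located minimum at ωB97M-V/def2-TZVP//B3LYP-D3(BJ)/def2-SVP in the gas phase that comes to 37.7 kcal/mol. For the low modes after Grimme we write down a barrier in free energy (low modes after Grimme, 1 M) above the reactant at its lowest located minimum at ωB97M-V/def2-TZVP//B3LYP-D3(BJ)/def2-SVP in the gas phase that comes to 37.8 kcal/mol.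

So far every count starts at the reactant at its lowest located minimum. Where else can we start? The minimum at the reactant end of the path is a starting point of its own, with a barrier in electronic energy above the minimum at the reactant end of the path at ωB97M-V/def2-TZVP//B3LYP-D3(BJ)/def2-SVP in the gas phase that comes to 41.5 kcal/mol.

Where does the step lead? We begin with a 12.1 kcal/mol reaction energy in electronic energy between the minima at the two ends of the path at B3LYP-D3(BJ)/def2-SVP in the gas phase. The calculation also has a 13.9 kcal/mol reaction energy in electronic energy between the minima at the two ends of the path at ωB97M-V/def2-TZVP//B3LYP-D3(BJ)/def2-SVP in the gas phase. The step carries a 16.2 kcal/mol reaction energy in electronic energy between the separate, relaxed molecules of the two sides at ωB97M-V/def2-TZVP//B3LYP-D3(BJ)/def2-SVP in the gas phase. The blind forecast of 14.0 kcal/mol for the reaction energy in electronic energy between the separate, relaxed molecules of the two sides at ωB97M-V/def2-TZVP//B3LYP-D3(BJ)/def2-SVP in the gas phase lies 2.2 kcal/mol under the calculated value.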